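`C[C:5]1=[CH:2][C:6](=O)[C@@:3]1(C)Cl`

Read four bonds off this drawing, C6-C3, C6-C2, C5-C3 and C2-C5: `C[C:5]1=[CH:2][C:6](=O)[C@@:3]1(C)Cl>>C/[C:5]([CH:2]=[C:6]=O)=[C:3](\C)Cl`. The step drawn here, read from left to right, is an electrocyclic ring opening of a cyclobutenone to a vinylketene.

Let us walk through it together, atom by atom. What do you have on the left? You have a four-membered carbon ring that holds one carbon-carbon double bond and one ketone group. Go round it by label and you pass C5, C2, C6, C3 and return to C5. C5 and C2 carry the double bond of the ring. C6 is the carbonyl carbon, with its oxygen doubly bonded to it. C3 is the saturated ring atom, joined to both C6 and C5.

Which bond breaks? C6-C3 breaks, and it is the one bond of the four that is lost outright. It joins the carbonyl carbon to the carbon that holds the chlorine. Cut it, and you have an open chain, so the ring is gone.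

What becomes of the other three? C6-C2 rises to a double bond. C5-C3 rises to a double bond. C2-C5 drops to a single bond. Now count the double bonds as drawn: the reactant has two, and the product has three. One molecule goes in, one comes out, and you can check that both have the same atoms.

What do you find on the reacting atoms? C3 bears a methyl group and a chlorine atom, and it keeps both in the product. As drawn, C3 is a stereocentre in the reactant, and in the product it is a carbon of a double bond. C5 bears a methyl group, and it stands next to C3 on one side and C2 on the other. C2 bears one hydrogen atom. C6 bears the oxygen and nothing else, and in the product C6 is the central carbon of the ketene unit, doubly bonded to both C2 and the oxygen.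

A bond's progress is the share made of its change in Wiberg bond order from end to end of the path; the energies, electronic, in the gas phase, at B3LYP-D3(BJ)/def2-SVP, count from the minimum at the reactant end of the path. The step has a barrier of 34.3 kcal/mol and a reaction energy of -0.7 kcal/mol. At the saddle point C6-C3 measures 2.17 Å (bond order 0.37). There the breaking bond has come 62% of its way; in its class, 632 steps computed alike, the median is 59% and eight of ten lie between 56% and 63%: this step lies at the upper edge of that span. Up to a reaction energy of -1.5 kcal/mol, their median, these steps make up the half with the lower reaction energies, with saddle points at a median of 58%; the other half at 60%: in this class the bonds have come less far at the saddle points of the steps with the lower reaction energies; this step is of the half with the higher reaction energies. Its class beside two others computed alike, in the order of their median reaction energies; each gives that median and the median of how far the bonds have come at the saddle points: a diimide reduction of an alkyne, 67 steps: -89.5 kcal/mol, 15%; a [2+2] cycloaddition of a ketene with a carbonyl compound to a beta-lactone, 342 steps: -30.7 kcal/mol, 34%; this step's class, 632 steps: -1.5 kcal/mol, 59%. This step's reaction energy is better taken from ωB97M-V/def2-TZVP, which on the same geometries gives +2.3 kcal/mol. Whether the step is uphill or downhill therefore depends on the level. At ωB97M-V/def2-TZVP the median reaction energy for this step's class would be about 0 kcal/mol in place of -1.5 kcal/mol.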